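`C[CH2:2][N:5]1[CH2:9][C@H:6]1C`

The ring in which the bonds change holds four atoms at the saddle point, C2, C9, C6 and N5, and the step it belongs to is `C[CH2:2][N:5]1[CH2:9][C@H:6]1C>>C[CH2:2][CH2:9]/[N:5]=[CH:6]/C`. A carbon-carbon bond forms, a carbon-carbon bond breaks, a carbon-nitrogen bond breaks and a carbon-nitrogen single bond becomes a double bond: this step and the other members of its class, steps that start from one molecule, taken from two public data sets and computed anew, share this pattern of bonds. The class takes in which changing bonds share an atom and leaves out all else in a structure; in size the members go up to 10 non-hydrogen atoms.

The starting molecule is an aziridine, a three-membered ring of N5, C6 and C9, with an ethyl group on the nitrogen. C9 is the methylene carbon of the ring and carries two hydrogens. C6 is the other ring carbon; it carries one hydrogen and a methyl group and is a stereocentre, drawn with a defined configuration. N5 has three single bonds, two inside the ring and one to C2, the methylene carbon of the ethyl group. The molecule is neutral, with no formal charge on any atom. C2-N5 breaks and C2-C9 forms. C9-C6 breaks in the same step, and the three-membered ring opens. N5-C6 rises to a double bond. The product is an open-chain imine. N5 now bears a propyl chain, attached through C9, with C2 as its middle carbon. C6 bears its hydrogen, its methyl group and the double bond to N5, and is no longer a stereocentre; the double bond is drawn as the E form, with the methyl group and the propyl chain trans.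

The two barriers are taken from the minimum at the reactant end of the path; one level serves throughout, B3LYP-D3(BJ)/def2-SVP in the gas phase, for geometries and harmonic frequencies too; in this class one molecule passes through the saddle point. The zero-point energy is the vibrational energy left at absolute zero; the saddle point's share less the starting point's is added to the electronic barrier. -2.5 kcal/mol: that is the correction of this step, whose barrier is 95.5 kcal/mol in electronic energy and 93.0 kcal/mol with zero-point energy. In the 151 steps counted for this class the median correction is -3.2 kcal/mol, four in five from -4.2 kcal/mol to -2.4 kcal/mol; this step's correction lies inside that range. For a further step of the class: its electronic barrier less 3.2 kcal/mol, margin 1.0 kcal/mol: enough in at least four of five counted steps. Checked on this step itself: 92.3 kcal/mol from the rule, 93.0 kcal/mol from the calculation, a distance of 0.7 kcal/mol, inside the margin.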